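`CC(C)O[C:4](=[O:6])[CH:2]=[C:5]=[O:3].c1csc([CH:10]=[O:9])c1`

On the ketene side, C5 carries O3 by a double bond and is doubly bonded to C2, which bears one hydrogen. C2 is joined to C4, the carbon of the ester group, where O6 is the carbonyl oxygen and the isopropoxy group is the other substituent. On the aldehyde side, C10 carries O9 by a double bond, one hydrogen and the thiophene ring. The step as drawn is `CC(C)O[C:4](=[O:6])[CH:2]=[C:5]=[O:3].c1csc([CH:10]=[O:9])c1>>CC(C)O[C:4]1=[CH:2][C:5](=[O:3])[O:9][C@@H:10](c2cccs2)[O:6]1`. As drawn, from left to right, this step is a [4+2] cycloaddition of an alpha-oxoketene with a carbonyl compound to a 1,3-dioxin-4-one. Two bonds form, O6-C10 and C5-O9. C2-C5 drops to a single bond, C4-C2 rises to a double bond, and O6-C4 and C10-O9 each drop to a single bond. In the product, O6, C4, C2, C5, O9 and C10 make up a six-membered ring, with O3 as a carbonyl oxygen on C5 and the thiophene ring on C10.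

The saddle point and the minima on both sides were optimised at B3LYP-D3(BJ)/def2-SVP, and each further level is a single point on those geometries. How far does the barrier of this one saddle point differ from level to level? How high is it at each level? And what does the reaction energy come to at each? The level is B3LYP-D3(BJ)/def2-SVP in the gas phase and the energies are given in electronic energy, unless something else is named; a barrier is counted from the separated molecules.

The shifts come before the barriers. For the first single point, in electronic energy in the gas phase, the change from B3LYP-D3(BJ)/def2-SVP to PBE0-D3(BJ)/def2-SVP//B3LYP-D3(BJ)/def2-SVP moves the barrier, counted from the separated molecules, by 0.8 kcal/mol, which counts as about the same. For the second, in electronic energy in the gas phase, the change from B3LYP-D3(BJ)/def2-SVP to ωB97M-V/def2-TZVP//B3LYP-D3(BJ)/def2-SVP raises the barrier, counted from the separated molecules, by 6.0 kcal/mol.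

Now the barriers themselves, in the same order, beginning at the level of the geometry. The calculation gives a barrier in electronic energy above the separated molecules at B3LYP-D3(BJ)/def2-SVP in the gas phase that comes to 2.3 kcal/mol. The first single point yields a barrier in electronic energy above the separated molecules at PBE0-D3(BJ)/def2-SVP//B3LYP-D3(BJ)/def2-SVP in the gas phase that comes to 1.5 kcal/mol. The same single point also yields a barrier in electronic energy above the complex of the two partners at PBE0-D3(BJ)/def2-SVP//B3LYP-D3(BJ)/def2-SVP in the gas phase that comes to 7.0 kcal/mol. One caution: in a basis of this size each partner borrows the other's basis functions once the two are close, which lowers the complex and the transition state by a few kcal/mol against the separated molecules (basis-set superposition).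

One level remains. For the second single point, the calculation arrives at a barrier in electronic energy above the separated molecules at ωB97M-V/def2-TZVP//B3LYP-D3(BJ)/def2-SVP in the gas phase that comes to 8.3 kcal/mol.

Now the reaction energies, taken in the same order. For the two sides of the step, the computed value is a reaction energy in electronic energy between the separate, relaxed molecules of the two sides at B3LYP-D3(BJ)/def2-SVP in the gas phase that comes to -14.7 kcal/mol. The first single point yields a reaction energy in electronic energy between the separate, relaxed molecules of the two sides at PBE0-D3(BJ)/def2-SVP//B3LYP-D3(BJ)/def2-SVP in the gas phase that comes to -21.7 kcal/mol. The second yields a reaction energy in electronic energy between the separate, relaxed molecules of the two sides at ωB97M-V/def2-TZVP//B3LYP-D3(BJ)/def2-SVP in the gas phase that comes to -13.9 kcal/mol.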